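How high is the barrier for this ring to lose its carbon dioxide, and what does the number look like at other levels of theory?

Let's start with what is drawn: `C[n:3]1[n:7][c:2](-c2ccccc2)[o:1][c:9]1=O>>C[N-:3][N+:7]#[C:2]c1ccccc1.O=[C:9]=[O:1]`. On the left, a methyl group sits on N3 and a phenyl group on C2, and C9 carries a carbonyl oxygen. The ring has five members, with O1 between C2 and C9 and N7 between N3 and C2. Two bonds break: C2-O1 and N3-C9. C9 leaves with O1 and its carbonyl oxygen, and C9-O1 rises to a double bond. On the right, the methyl group is still on N3, which now has a formal negative charge. N7 has a formal positive charge and a triple bond to C2, which keeps its phenyl group.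

As drawn, from left to right, this step is a loss of carbon dioxide from a 1,3,4-oxadiazol-2(3H)-one to a nitrile imine.

The saddle point and the minima on both sides were optimised at B3LYP-D3(BJ)/def2-SVP in the gas phase, and every other level here is a single point on those structures. That leaves three questions. How high is the barrier at each level? How far apart do the two ends of the path lie? How large is the shift from the geometry's own level to each of the others?

For the energies, barriers are counted from the minimum at the reactant end of the path; unless something else is named they are given in electronic energy, in the gas phase, at B3LYP-D3(BJ)/def2-SVP. The geometry's own level has a barrier in electronic energy above the minimum at the reactant end of the path at B3LYP-D3(BJ)/def2-SVP in the gas phase that comes to 54.6 kcal/mol. Taking the dispersion term off the energy gives a barrier in electronic energy above the minimum at the reactant end of the path at B3LYP/def2-SVP//B3LYP-D3(BJ)/def2-SVP in the gas phase that comes to 54.5 kcal/mol. A change of basis set brings a barrier in electronic energy above the minimum at the reactant end of the path at B3LYP-D3(BJ)/def2-TZVP//B3LYP-D3(BJ)/def2-SVP in the gas phase that comes to 51.6 kcal/mol. Turning to another functional, the calculation has a barrier in electronic energy above the minimum at the reactant end of the path at PBE0-D3(BJ)/def2-SVP//B3LYP-D3(BJ)/def2-SVP in the gas phase that comes to 60.7 kcal/mol. Next comes a barrier in electronic energy above the minimum at the reactant end of the path at ωB97X-D/def2-SVP//B3LYP-D3(BJ)/def2-SVP in the gas phase that comes to 61.8 kcal/mol. The last single point changes the basis set as well and gives a barrier in electronic energy above the minimum at the reactant end of the path at M06-2X/6-31G(d)//B3LYP-D3(BJ)/def2-SVP in the gas phase that comes to 62.6 kcal/mol.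

Now the two ends of the path, in the same sequence. We begin with a reaction energy in electronic energy between the minima at the two ends of the path at B3LYP-D3(BJ)/def2-SVP in the gas phase that comes to 43.0 kcal/mol. Then comes a reaction energy in electronic energy between the minima at the two ends of the path at B3LYP/def2-SVP//B3LYP-D3(BJ)/def2-SVP in the gas phase that comes to 41.7 kcal/mol. The change of basis set brings a reaction energy in electronic energy between the minima at the two ends of the path at B3LYP-D3(BJ)/def2-TZVP//B3LYP-D3(BJ)/def2-SVP in the gas phase that comes to 37.8 kcal/mol. Next stands a reaction energy in electronic energy between the minima at the two ends of the path at PBE0-D3(BJ)/def2-SVP//B3LYP-D3(BJ)/def2-SVP in the gas phase that comes to 51.8 kcal/mol. After it comes a reaction energy in electronic energy between the minima at the two ends of the path at ωB97X-D/def2-SVP//B3LYP-D3(BJ)/def2-SVP in the gas phase that comes to 51.3 kcal/mol. The series closes with a reaction energy in electronic energy between the minima at the two ends of the path at M06-2X/6-31G(d)//B3LYP-D3(BJ)/def2-SVP in the gas phase that comes to 52.4 kcal/mol.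

That brings us to the shifts, beginning with the dispersion term: at B3LYP-D3(BJ)/def2-SVP, in electronic energy, the D3(BJ) dispersion term moves the barrier, counted from the minimum at the reactant end of the path, by 0.1 kcal/mol, which counts as about the same. Take the basis set next: in electronic energy in the gas phase, the change from B3LYP-D3(BJ)/def2-SVP to B3LYP-D3(BJ)/def2-TZVP//B3LYP-D3(BJ)/def2-SVP lowers the barrier, counted from the minimum at the reactant end of the path, by 3.0 kcal/mol. For the first of the other functionals, in electronic energy in the gas phase, the change from B3LYP-D3(BJ)/def2-SVP to PBE0-D3(BJ)/def2-SVP//B3LYP-D3(BJ)/def2-SVP raises the barrier, counted from the minimum at the reactant end of the path, by 6.1 kcal/mol. For the second, in electronic energy in the gas phase, the change from B3LYP-D3(BJ)/def2-SVP to ωB97X-D/def2-SVP//B3LYP-D3(BJ)/def2-SVP raises the barrier, counted from the minimum at the reactant end of the path, by 7.2 kcal/mol. And for the last single point, in electronic energy in the gas phase, the change from B3LYP-D3(BJ)/def2-SVP to M06-2X/6-31G(d)//B3LYP-D3(BJ)/def2-SVP raises the barrier, counted from the minimum at the reactant end of the path, by 8.0 kcal/mol. Outside that comparison, ωB97M-V/def2-TZVP, which benchmarks usually find more accurate, gives this step a barrier of 60.6 kcal/mol on the same geometries. ωB97M-V/def2-TZVP also gives this step a reaction energy of +49.2 kcal/mol, though it may overshoot there.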